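`CC(=O)/[CH:3]=[N+:5](/C)[O-:4].CC(=O)OCC[C:7]#[CH:1]>>CC(=O)OCC[C:7]1=[CH:1][O:4][N:5](C)[C@H:3]1C(C)=O`

`CC(=O)/[CH:3]=[N+:5](/C)[O-:4].COC(=O)CC[C:7]#[CH:1]>>COC(=O)CC[C:7]1=[CH:1][O:4][N:5](C)[C@@H:3]1C(C)=O`

Taken from left to right as drawn, each of the two reactions is a 1,3-dipolar cycloaddition of a nitrone to an alkyne.

The left-hand side of both reactions holds the same nitrone: C3 carries a hydrogen and an acetyl group and is double-bonded to N5, and N5 carries a methyl group and O4, with a positive formal charge on N5 and a negative one on O4. Its partner is a terminal alkyne with the triple bond C7-C1, in which C1 carries a hydrogen and C7 a methylene. The right-hand side of both reactions is a single molecule with a ring of five atoms: C3, C7, C1, O4 and N5. In that ring, C3-C7 and O4-C1 are new bonds. C3-N5 drops to a single bond, and C7-C1 drops to a double bond. N5 and O4 carry no formal charge on the right-hand side. The one group that is changed hangs on the methylene attached to C7. In the acetoxymethyl member this methylene carries the acetoxymethyl group, a methylene whose oxygen bears an acetyl group. In the (methoxycarbonyl)methyl member it carries the (methoxycarbonyl)methyl group, a methylene joined to the carbonyl carbon of a methyl ester. On both sides of each reaction the group is separated from C7 by that one methylene, and it holds no labelled atom.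

The same structures, those optimised at B3LYP-D3(BJ)/def2-SVP, are used at both levels; only the level changes; the reaction energies stay electronic and in the gas phase; for both members the reaction energy is taken between the separate, relaxed molecules of the two sides, right-hand side less left-hand side; lower means further towards the negative; at 1.0 kcal/mol or less apart, two reaction energies are too close to call.

Taken at B3LYP-D3(BJ)/def2-SVP, the reaction energy is -51.3 kcal/mol in the acetoxymethyl member's case and -49.9 kcal/mol in the (methoxycarbonyl)methyl member's, so that the acetoxymethyl member lies 1.4 kcal/mol lower.

At B3LYP-D3(BJ)/def2-TZVP the acetoxymethyl member shows a reaction energy of -42.7 kcal/mol, the (methoxycarbonyl)methyl member one of -41.3 kcal/mol, so that the acetoxymethyl member lies 1.4 kcal/mol lower.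

Subtracting the acetoxymethyl member's reaction energy from the (methoxycarbonyl)methyl member's gives the energy of a formal exchange: the (methoxycarbonyl)methyl member's reaction forwards, the acetoxymethyl member's backwards.

From B3LYP-D3(BJ)/def2-SVP to B3LYP-D3(BJ)/def2-TZVP, +8.6 kcal/mol is the shift of the acetoxymethyl member's reaction energy and +8.6 kcal/mol that of the (methoxycarbonyl)methyl member's; the difference is +1.4 kcal/mol both times: unchanged to the tenth.

Within the class (482 counted pairs from 461 reactions), one reaction energy shifts by 7.5 kcal/mol and a pair's difference by 0.6 kcal/mol (median sizes); in eight pairs out of ten the difference changes by 1.1 kcal/mol at most; a lower member is named at B3LYP-D3(BJ)/def2-SVP in 315 pairs; at B3LYP-D3(BJ)/def2-TZVP that member stays lower in 285, gives way in none, and the call is too close in 30; this pair is one of the pairs counted for the class.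

If a further pair from the class is to be judged, take the difference at B3LYP-D3(BJ)/def2-TZVP to be its value at B3LYP-D3(BJ)/def2-SVP: within 1.1 kcal/mol of that value eight times out of ten; of the 315 ranked pairs the ranking survives in 285; for a single reaction energy the median shift is 7.5 kcal/mol: at least twice a difference's 0.6 kcal/mol; agreement between the two settings is counted; the accuracy of either level is a separate matter.

In this pair the difference is the same to the tenth at both settings, within the rule's 1.1 kcal/mol; the acetoxymethyl member stays the lower member, at B3LYP-D3(BJ)/def2-SVP and at B3LYP-D3(BJ)/def2-TZVP.

How often such an estimate holds was counted on some computed cases of the class; for further cases it may hold less often.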